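Before any energy is trusted, the bonds have to be named. In `C=[C:4]([CH:1]=O)[CH:2](O)[NH2:8]` the formyl carbon C1 hangs on C4, and the amino nitrogen N8 hangs on C2, which also carries the hydroxyl group. To reach `C=[C:4]=[CH:2]O` and `O=[CH:1][NH2:8]`, N8-C1 forms, C4-C1 breaks and C2-N8 breaks. C2-C4, drawn single in the reactant, rises to a double bond in the allene product. The whole change reads `C=[C:4]([CH:1]=O)[CH:2](O)[NH2:8]>>C=[C:4]=[CH:2]O.O=[CH:1][NH2:8]`. At the saddle point the reacting atoms C1, C4, C2 and N8 form a ring of four atoms.

What has to be fixed before a barrier means anything? The convention comes next: energies are given in electronic energy at B3LYP-D3(BJ)/def2-SVP in the gas phase, unless something else is named, and a barrier is counted from the minimum at the reactant end of the path. The saddle point and the minima on both sides of it were optimised at that level, and every other level named below is a single point on those geometries.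

How high is the climb at the level that found the geometries? The calculation gives a barrier of 57.9 kcal/mol in electronic energy above the minimum at the reactant end of the path at B3LYP-D3(BJ)/def2-SVP in the gas phase. What is left when the dispersion term is taken away? That single point yields a barrier of 58.3 kcal/mol in electronic energy above the minimum at the reactant end of the path at B3LYP/def2-SVP//B3LYP-D3(BJ)/def2-SVP in the gas phase. What do the two levels with the other basis set say of the same saddle point? One of them returns a barrier of 64.5 kcal/mol in electronic energy above the minimum at the reactant end of the path at M06-2X/def2-TZVP//B3LYP-D3(BJ)/def2-SVP in the gas phase. From the other comes a barrier of 63.5 kcal/mol in electronic energy above the minimum at the reactant end of the path at ωB97M-V/def2-TZVP//B3LYP-D3(BJ)/def2-SVP in the gas phase.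

A barrier is one question; where the path ends is another. How do the two fragments stand against the reactant minimum? The geometry's own level finds a reaction energy of 13.6 kcal/mol in electronic energy between the minima at the two ends of the path at B3LYP-D3(BJ)/def2-SVP in the gas phase. With the dispersion term removed, the result is a reaction energy of 12.5 kcal/mol in electronic energy between the minima at the two ends of the path at B3LYP/def2-SVP//B3LYP-D3(BJ)/def2-SVP in the gas phase. The third level in the series has a reaction energy of 15.9 kcal/mol in electronic energy between the minima at the two ends of the path at M06-2X/def2-TZVP//B3LYP-D3(BJ)/def2-SVP in the gas phase. The fourth has a reaction energy of 17.2 kcal/mol in electronic energy between the minima at the two ends of the path at ωB97M-V/def2-TZVP//B3LYP-D3(BJ)/def2-SVP in the gas phase.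

By how much does each barrier differ from that of the geometry's own level, and in which direction? Taking the levels in the same order, at B3LYP-D3(BJ)/def2-SVP, in electronic energy, the D3(BJ) dispersion term moves the barrier, counted from the minimum at the reactant end of the path, by 0.4 kcal/mol, which counts as about the same. In electronic energy in the gas phase, the change from B3LYP-D3(BJ)/def2-SVP to M06-2X/def2-TZVP//B3LYP-D3(BJ)/def2-SVP raises the barrier, counted from the minimum at the reactant end of the path, by 6.6 kcal/mol. In electronic energy in the gas phase, the change from B3LYP-D3(BJ)/def2-SVP to ωB97M-V/def2-TZVP//B3LYP-D3(BJ)/def2-SVP raises the barrier, counted from the minimum at the reactant end of the path, by 5.6 kcal/mol.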